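What sits on the reacting atoms in `[CH:6]#[N+:8][NH-:4].CC(C)([N+](=O)[O-])[CH:7]=[O:9]>>CC(C)([N+](=O)[O-])[C@H:7]1[NH:4][N:8]=[CH:6][O:9]1`? C7 is a carbonyl carbon: it bears one hydrogen, the double bond to O9, and a carbon that carries two methyl groups and a nitro group. C6 bears one hydrogen and a triple bond to N8. N8 carries the formal positive charge, and its neighbour N4 bears one hydrogen and the formal negative charge.

The step drawn here, read from left to right, is a 1,3-dipolar cycloaddition of a nitrile imine to a carbonyl group.

Partner A is `[CH:6]#[N+:8][NH-:4]`, which bears N4, C6 and N8, and partner B is `CC(C)([CH:7]=[O:9])[N+](=O)[O-]`, which bears C7 and O9.

What has to change? Two bonds form, C6-O9 and N4-C7. The product holds a ring of five atoms: C7, N4, N8, C6 and O9. O9-C7 drops to a single bond, and C6-N8 is drawn triple on the left and double on the right. That much the drawing settles. It leaves several matters open. How long are the new contacts at the transition state? How far has each bond come there? Which partner gives up charge? How high is the barrier, and where does the step end?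

Take the lengths to begin with. The optimised transition state has a single imaginary frequency of 381i cm-1 and C6-O9 at 2.13 Å and N4-C7 at 2.07 Å at the transition state. For comparison, the path ends with a C6-O9 distance of 1.37 Å at the product end of the path and an N4-C7 distance of 1.46 Å.

What motion carries the system across this saddle point? C6-O9 makes up 63% of the stretching of the two forming bonds in the imaginary mode, and N4-C7 makes up 37% of the stretching of the two forming bonds in the imaginary mode.

Lengths alone leave the extent of bonding open, so bond orders have to be consulted. Here the charges are IAO charges and the bond orders are of Wiberg's kind, in the IAO basis, at B3LYP-D3(BJ)/def2-SVP. The bond order of C6-O9 at the transition state, 0.25, is smaller than that of N4-C7, 0.38. As for progress, C6-O9 has made 23% of its change in bond order at the transition state, and N4-C7 has made 35% of its change in bond order. On average the two forming bonds stand at 29% of their change in bond order. What remains of the old bonds? The calculation has a bond order of 2.21 for C6-N8, a bond order of 1.58 for O9-C7 and a bond order of 1.38 for N8-N4.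

Where does this place the saddle point between reactant and product? The transition state is early, and along the path the bonds change in one stage.

Which way does charge travel? Partner A has given up 0.19 e of charge at the transition state, and partner B has taken up 0.19 e of charge at the transition state. The atom to check on the giving side is C6, which appears as C6 with a charge of -0.17 e at the reactant end of the path and then C6 with a charge of -0.01 e at the transition state.

Now to the energies: unless something else is named, an energy here is a free energy (low modes after Grimme, 1 atm) at ωB97M-V/def2-TZVP on geometries from B3LYP-D3(BJ)/def2-SVP in the gas phase, and a barrier is counted from the separated molecules. How high is the step? The calculation arrives at a 16.2 kcal/mol barrier in free energy (low modes after Grimme, 1 atm) above the separated molecules at ωB97M-V/def2-TZVP//B3LYP-D3(BJ)/def2-SVP in the gas phase. And where does it end? For the two sides there stands a reaction energy in free energy (low modes after Grimme, 1 atm) between the separate, relaxed molecules of the two sides at ωB97M-V/def2-TZVP//B3LYP-D3(BJ)/def2-SVP in the gas phase that comes to -39.3 kcal/mol.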